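On both sides of this step we find the same dichlorophenyl ring, the same styryl arm with its dimethylaminomethyl group, and the same chelate on copper. We put the whole step on the board: `[CuH:3]<-1<-2(<-[CH:4]([C@H](/C=C/c3c(cccc3)CN(C)C)c3c(cc(cc3)Cl)Cl)=[CH2:2]2)<-[P](C)(CC[P:1]1(C)C)C>>[Cu:3]<-1(<-[P:1](C)(CC[P]1(C)C)C)[C@@H:4]([CH3:2])[C@H](/C=C/c1ccccc1CN(C)C)c1c(cc(Cl)cc1)Cl`. In the starting complex Cu3 bears bis(dimethylphosphino)ethane. Beside that chelate, Cu3 carries the hydride H3 and holds the terminal alkene side-on through C4 and C2. What happens here is an insertion of an alkene into a copper-hydrogen bond that leaves copper on the inner carbon. On the product side, C2 is a methyl group, and Cu3 is bonded to C4, which also bears the stereocentre carrying the ring and the arm. As the drawing has it, C2-H3 forms, and Cu3-H3 and Cu3-C2 break. OrbMol v2 (a neural network potential) supplied both energies and geometries; OrbMol v2 was fitted to ωB97M-V/def2-TZVPD; a small network taught at that level on like steps corrected both geometries and energies. Two questions stay open on the board. Must copper end up on C4? The direction of addition was set by the drawing and not found by the calculation, and the direction with Cu3 on C2 is not told here. Does the hydride go to this alkene before anything else in the molecule? Whether the hydride would take another group of the molecule first was not examined. All three points were computed with paired spins, as a singlet. Now we follow the moving hydrogen, starting from the metal. Cu3-H3 is 1.59 Å at the outset and 1.61 Å at the top. C2-H3 moves from 1.69 Å at the top to 1.10 Å at the finish. Next we turn to the carbon that receives it. At the top Cu3-C2 reads 2.08 Å; it is 2.10 Å at the outset and 2.97 Å at the finish. The alkene carbons tell their own part of the story. C4-C2 measures 1.42 Å at the top, against 1.37 Å at the outset and 1.53 Å at the finish. Then we look at the new alkyl bond and the chelate. Cu3-C4 is 2.00 Å at the finish. Cu3-P1 is 2.26 Å at the top and 2.32 Å at the finish. With the shapes on the board, we move to the energies. Gas-phase electronic energy is meant, measured from the starting minimum. The climb to the top costs a barrier that comes to 10.0 kcal/mol. A single starting conformer underlies the barrier. The step ends 15.8 kcal/mol below its start. Beside these two numbers we also write a return barrier of 25.8 kcal/mol. Zero-point energy is left out of the electronic energies, while a hydrogen moves in this step. The earlier and later steps of the cycle were not calculated.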